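What sits on the atoms that react? The whole step as drawn is `[CH:9]#[N+:8][NH-:2].C/[CH:6]=[CH:1]/[N+](=O)[O-]>>C[C@H:6]1[NH:2][N:8]=[CH:9][C@@H:1]1[N+](=O)[O-]`. On the left stands `[CH:9]#[N+:8][NH-:2]`, a chain of three heavy atoms: C9 carries one hydrogen, N8 in the middle carries no hydrogen and bears the formal positive charge, and N2 carries one hydrogen and bears the formal negative charge. Hydrogen is the one substituent at either end of this chain. Beside it stands `C/[CH:6]=[CH:1]/[N+](=O)[O-]`, an alkene drawn as the trans isomer. C6 carries a methyl group and one hydrogen; C1 carries a nitro group and one hydrogen. So every substituent of the step sits on the alkene, one on each of its carbons.

As drawn, from left to right, this step is a 1,3-dipolar cycloaddition of a nitrile imine to an alkene.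

Which atoms join? C9, the carbon end of the chain, meets C1, the carbon with the nitro group, and C9-C1 is a new bond. N2, the nitrogen end of the chain, meets C6, the carbon with the methyl group, and N2-C6 is a new bond. So two bonds form, each between one end of the chain and one alkene carbon.

What happens to the bonds already there? C9-N8, drawn as a triple bond on the left, drops to a double bond. C1-C6 drops to a single bond. No bond breaks in the drawing: every pair of atoms joined on the left stays joined on the right. The formal charges on N8 and N2 are gone on the right, and those of the nitro group stay as drawn.

What comes out? The product is `C[C@H:6]1[NH:2][N:8]=[CH:9][C@@H:1]1[N+](=O)[O-]`. Its ring closes through five atoms, in the sequence C6, N2, N8, C9, C1. N2 and C9 each keep their hydrogen. The methyl group stays on C6 and the nitro group on C1, so the two groups now stand on neighbouring ring carbons, and both of these carbons are stereocentres as drawn.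

What do the reacting atoms make at the saddle point? There C9, N8, N2, C6 and C1 form a ring of five atoms.

Energies are electronic, at B3LYP-D3(BJ)/def2-SVP in the gas phase, counted from the complex of the two partners; how far a bond has come means the share made of its change in Wiberg bond order between the path's two ends. 9.1 kcal/mol is the barrier, -53.4 kcal/mol the reaction energy. At the saddle point C9-C1 measures 2.37 Å (bond order 0.23) and N2-C6 measures 2.26 Å (bond order 0.28).

The 273 steps of its class, computed alike, have a median of 23% for how far the two forming bonds have come at the saddle point, and eight of ten lie between 19% and 26%; here it is 25% on the mean: this step lies at the upper edge of that span, within a point of its end. These steps split at their median reaction energy, -56.0 kcal/mol: the more downhill half has its saddle points at a median of 22%, the other half at 25%: in this class the bonds have come less far at the saddle points of the more downhill steps; this step is of the less downhill half. Three classes, computed alike and ordered by their median reaction energies, each with that median and, behind it, the median of how far the bonds have come at its saddle points: this step's own class, 273 steps: -56.0 kcal/mol, 23%; 90 steps of the kind a Wolff rearrangement: -23.2 kcal/mol, 40%; 74 steps of the kind a loss of dinitrogen from a 2,5-disubstituted tetrazole to a nitrile imine: +20.4 kcal/mol, 68%. Eight of ten or more of the steps of this step's class keep within 4 points of its median; allow for as much on a next step of the class; less far the more downhill that next step is. At the more reliable ωB97M-V/def2-TZVP the median reaction energy for the Wolff rearrangement would be about -33 kcal/mol in place of -23.2 kcal/mol.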